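The first thing to strike anyone who sees `COc1cccc[n:1]1.CO[CH2:7][Br:8]>>COc1cccc[n+:1]1[CH2:7]OC.[Br-:8]` is a ring nitrogen N1 and a carbon C7 that bears both Br8 and an ether oxygen. As drawn, from left to right, this step is a Menshutkin-type alkylation of an azine at nitrogen by an alkyl halide. Partner A is `COc1cccc[n:1]1`, which bears N1, and partner B is `CO[CH2:7][Br:8]`, which bears C7 and Br8. The ring of partner A has six atoms, N1 is its only nitrogen, and a methoxy group stands on the carbon next to N1. Besides Br8 and the ether oxygen, C7 carries two hydrogens. As drawn, N1-C7 forms and C7-Br8 breaks, so two neutral molecules give a cation and a bromide anion.

The forecaster pictured N1 attacking C7 from the side opposite Br8. The forecaster reasoned that the polar surroundings would strongly favour the transition state over the separated reactants. It reasoned that the lone pair of the ether oxygen would feed the empty orbital emerging on C7 as bromide departs. That help should make the barrier lower than for a plain alkyl bromide. The forecaster expected the leaving bond to be stretched beyond that of a simple alkyl bromide, with the nitrogen still at a distance from C7. The methoxy group next to N1 would donate into the ring, and it would also withdraw inductively from N1. The forecaster thought that this group would also obstruct the approach to N1. That cost should partly offset the help from the ether oxygen. The forecaster concluded that the barrier should lie below that of an unactivated alkyl halide with a plain pyridine. From these arguments the forecaster derived one length for each changing bond and one value for the barrier. The forecaster assumed that bond breaking and bond forming would both be partway along. It concluded that the transition state would be central between reactants and products.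

The calculation connects the two sides by a single saddle point, and the path runs in one stage. Partner B enters with C7-Br8 measuring 2.08 Å at the reactant end of the path. The saddle point has C7-Br8 measuring 2.60 Å at the transition state. The forecast of 2.50 Å for C7-Br8 was 0.10 Å too short, which counts as a hit. Across the new bond the optimised structure has N1-C7 measuring 2.47 Å. The forecast of 2.30 Å for N1-C7 was 0.17 Å too short. The cation on the right of the arrow has N1-C7 measuring 1.52 Å at the product end of the path. The line of attack at the saddle point comes with an angle N1-C7-Br8 of 159° at the transition state.

The electronic side of the step can now be followed atom by atom. By bond order is meant the Wiberg bond order in the IAO basis, by charge the IAO charge, at B3LYP-D3(BJ)/ma-def2-SVP (with p functions on hydrogen). On the leaving atom the calculation assigns a charge of -0.25 e on Br8 at the reactant end of the path, and next comes a charge of -0.71 e on Br8 at the transition state. The attacked carbon carries a charge of -0.03 e on C7 at the reactant end of the path and then a charge of 0.11 e on C7 at the transition state. The ring nitrogen carries a charge of -0.34 e on N1 at the reactant end of the path and then a charge of -0.29 e on N1 at the transition state. Bond orders complete the view of the saddle point, with a bond order of 0.14 for N1-C7 and a bond order of 0.37 for C7-Br8. Measured against the two ends of the path, N1-C7 stands at 15% of its change in bond order, and C7-Br8 stands at 56% of its change in bond order. The two forming and breaking bonds have made 36% of their change in bond order on average. The blind forecast that the transition state would be central does not hold: the saddle point is early.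

What remains is the energy of the step. Energies are given in electronic energy at ωB97M-V/def2-TZVP//B3LYP-D3(BJ)/ma-def2-SVP (with p functions on hydrogen) in a conductor-like polarizable continuum model of acetonitrile, unless something else is named, and a barrier is counted from the separated molecules; the geometries were optimised in that medium too. For the frontier orbitals of the two partners, the gap from the HOMO of partner A to the LUMO of partner B at B3LYP-D3(BJ)/ma-def2-SVP (with p functions on hydrogen), 5.9 eV, is smaller than the gap from the HOMO of partner B to the LUMO of partner A at B3LYP-D3(BJ)/ma-def2-SVP (with p functions on hydrogen), 6.6 eV. For the step as a whole the calculation gives a reaction energy in electronic energy between the separate, relaxed molecules of the two sides at ωB97M-V/def2-TZVP//B3LYP-D3(BJ)/ma-def2-SVP (with p functions on hydrogen) in a conductor-like polarizable continuum model of acetonitrile that comes to -12.8 kcal/mol. The climb to the saddle point appears as a barrier in electronic energy above the separated molecules at ωB97M-V/def2-TZVP//B3LYP-D3(BJ)/ma-def2-SVP (with p functions on hydrogen) in a conductor-like polarizable continuum model of acetonitrile that comes to 6.3 kcal/mol. The blind forecast of 13.0 kcal/mol for the barrier in electronic energy above the separated molecules at ωB97M-V/def2-TZVP//B3LYP-D3(BJ)/ma-def2-SVP (with p functions on hydrogen) in a conductor-like polarizable continuum model of acetonitrile was 6.7 kcal/mol too high.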